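The ring in which the bonds change has five atoms at the saddle point of `[CH:4]#[N+:7][NH-:8].CC(=O)N(C)[CH:5]=[CH2:2]>>CC(=O)N(C)[C@H:5]1[CH:4]=[N:7][NH:8][CH2:2]1`: C4, N7 and N8 from one partner, C5 and C2 from the other. The step drawn here, read from left to right, is a 1,3-dipolar cycloaddition of a nitrile imine to an alkene. The nitrile imine, `[CH:4]#[N+:7][NH-:8]`, is a chain of three heavy atoms. C4 at one end bears one hydrogen and is joined by a triple bond to N7, the central atom, which carries the positive formal charge. N8 at the other end bears one hydrogen and the negative formal charge, and a single bond joins it to N7 as drawn. The alkene, `CC(=O)N(C)[CH:5]=[CH2:2]`, has its double bond between C5 and C2. C2 is the open methylene end, with two hydrogens. C5 bears one hydrogen and the amide nitrogen, and that nitrogen carries a methyl group and an acetyl group. Neither group takes part in the bond changes. Two bonds form between the partners. C4-C5 forms, joining the carbon end of the nitrile imine to the alkene carbon that bears the amide nitrogen. N8-C2 forms, joining the nitrogen end of the nitrile imine to the methylene end of the alkene. C4-N7 is a triple bond in the nitrile imine and a double bond in the product. C5-C2 drops to a single bond. The product, `CC(=O)N(C)[C@H:5]1[CH:4]=[N:7][NH:8][CH2:2]1`, has a new five-membered ring with two adjacent nitrogen atoms, and its drawn structure carries no formal charges. C4 now bears a hydrogen and a double bond to N7, N8 keeps its hydrogen, C2 is a ring methylene, and C5 is a ring carbon with a defined configuration as drawn, still bearing the amide nitrogen. Both barriers count from the separated molecules, at B3LYP-D3(BJ)/def2-SVP in the gas phase, with geometries and harmonic frequencies of that level; in this class two molecules meet at the saddle point. The energy that vibrations keep at absolute zero, the zero-point energy, differs between starting point and saddle point: that difference is added. The barrier goes from 8.4 kcal/mol in electronic energy to 9.8 kcal/mol with zero-point energy: by +1.4 kcal/mol. 176 reactions counted for the class: a median correction of +1.4 kcal/mol, four in five between +0.8 kcal/mol and +1.6 kcal/mol. Adding 1.4 kcal/mol to the electronic barrier of each of these reactions gave the one with zero-point energy to within 0.6 kcal/mol in at least four cases in five: the margin to keep. For this reaction the sum is 9.8 kcal/mol, the computed barrier 9.8 kcal/mol: a gap of 0.0 kcal/mol, inside the margin.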